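`COC(=O)[N+:9](=[O:3])[O-:8].COC(=O)[CH:2]=[CH2:1]`

Five atoms make the ring in which the bonds change at the saddle point: N9, O3, C1, C2 and O8. The transition state is endo and s-cis. On one side stands `COC(=O)[N+:9](=[O:3])[O-:8]`, where N9 carries an ester group and the two oxygens O3 and O8. On the other side stands `[CH2:1]=[CH:2]C(=O)OC`, with its methylene end C1 and with C2 bearing the second ester group. O3-C1 forms. O8-C2 forms. O3-N9 drops to a single bond, and C1-C2 drops to a single bond. What I get is `COC(=O)[C@@H:2]1[CH2:1][O:3][N:9](C(=O)OC)[O:8]1`, a five-membered ring holding N9, O3, C1, C2 and O8, with ester groups on N9 and C2.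

The calculation found the saddle point and the minima on both sides at B3LYP-D3(BJ)/def2-SVP in the gas phase. Every other level here is a single point on those geometries. I ask three things. How high is the barrier at each level? What reaction energy does each level give? How far does each barrier stand from the one at the geometry's own level?

What follows is electronic energy at B3LYP-D3(BJ)/def2-SVP in the gas phase wherever nothing else is named, with each barrier counted from the separated molecules. I take the levels one functional after another, and within a functional one basis set after another.

The geometry's own level stands at the head, with an 11.6 kcal/mol barrier in electronic energy above the separated molecules at B3LYP-D3(BJ)/def2-SVP in the gas phase. Beside it I set an 18.8 kcal/mol barrier in electronic energy above the separated molecules at B3LYP/def2-SVP//B3LYP-D3(BJ)/def2-SVP in the gas phase. The next pair of levels opens with a 12.0 kcal/mol barrier in electronic energy above the separated molecules at M06-2X/6-31G(d)//B3LYP-D3(BJ)/def2-SVP in the gas phase. Its partner gives a 15.7 kcal/mol barrier in electronic energy above the separated molecules at M06-2X/6-311+G(d,p)//B3LYP-D3(BJ)/def2-SVP in the gas phase. The final pair opens with a 19.5 kcal/mol barrier in electronic energy above the separated molecules at ωB97X-D/6-311+G(d,p)//B3LYP-D3(BJ)/def2-SVP in the gas phase. Its partner has a 21.5 kcal/mol barrier in electronic energy above the separated molecules at ωB97X-D/def2-TZVP//B3LYP-D3(BJ)/def2-SVP in the gas phase.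

Now the two ends of the step, in the same sequence. At the head I write a reaction energy of -13.5 kcal/mol in electronic energy between the separate, relaxed molecules of the two sides at B3LYP-D3(BJ)/def2-SVP in the gas phase. Beside it goes a reaction energy of -7.1 kcal/mol in electronic energy between the separate, relaxed molecules of the two sides at B3LYP/def2-SVP//B3LYP-D3(BJ)/def2-SVP in the gas phase. The next pair opens with a reaction energy of -26.6 kcal/mol in electronic energy between the separate, relaxed molecules of the two sides at M06-2X/6-31G(d)//B3LYP-D3(BJ)/def2-SVP in the gas phase. Its partner gives a reaction energy of -21.3 kcal/mol in electronic energy between the separate, relaxed molecules of the two sides at M06-2X/6-311+G(d,p)//B3LYP-D3(BJ)/def2-SVP in the gas phase. The final pair opens with a reaction energy of -13.3 kcal/mol in electronic energy between the separate, relaxed molecules of the two sides at ωB97X-D/6-311+G(d,p)//B3LYP-D3(BJ)/def2-SVP in the gas phase. Its partner has a reaction energy of -12.3 kcal/mol in electronic energy between the separate, relaxed molecules of the two sides at ωB97X-D/def2-TZVP//B3LYP-D3(BJ)/def2-SVP in the gas phase.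

Back to the barriers, for the shifts, level by level. I start with the level beside the geometry's own: set against B3LYP-D3(BJ)/def2-SVP, B3LYP/def2-SVP//B3LYP-D3(BJ)/def2-SVP raises the barrier, counted from the separated molecules, by 7.1 kcal/mol, both in electronic energy in the gas phase. In the next pair, set against B3LYP-D3(BJ)/def2-SVP, M06-2X/6-31G(d)//B3LYP-D3(BJ)/def2-SVP moves the barrier, counted from the separated molecules, by 0.4 kcal/mol, which counts as about the same, both in electronic energy in the gas phase. For its partner, set against B3LYP-D3(BJ)/def2-SVP, M06-2X/6-311+G(d,p)//B3LYP-D3(BJ)/def2-SVP raises the barrier, counted from the separated molecules, by 4.1 kcal/mol, both in electronic energy in the gas phase. In the final pair, set against B3LYP-D3(BJ)/def2-SVP, ωB97X-D/6-311+G(d,p)//B3LYP-D3(BJ)/def2-SVP raises the barrier, counted from the separated molecules, by 7.9 kcal/mol, both in electronic energy in the gas phase. I close with its partner: set against B3LYP-D3(BJ)/def2-SVP, ωB97X-D/def2-TZVP//B3LYP-D3(BJ)/def2-SVP raises the barrier, counted from the separated molecules, by 9.9 kcal/mol, both in electronic energy in the gas phase.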